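Reading `COc1cccc([C:4]2=[CH:2][C@H:1](C)[S:7](=O)(=O)[CH2:5]2)c1>>COc1cccc([C:4](/[CH:2]=[CH:1]\C)=[CH2:5])c1.O=[S:7]=O` from the left, one finds a methyl group and one hydrogen on C1, which is the stereocentre of the reactant, and a single hydrogen on its neighbour C2. C4 bears a benzene ring with a methoxy group meta to the point of attachment, and C5 is a methylene group. S7 carries two oxo oxygens and is bonded to C1 and to C5. The five-membered ring as drawn runs S7, C1, C2, C4, C5, and its one carbon-carbon double bond is C2-C4.

What does the right-hand side ask of these atoms? S7 stands there in sulfur dioxide, bonded to its two oxygens and to no carbon, so C1-S7 breaks and C5-S7 breaks. Two bonds break and none forms. The four carbons stay linked in the chain C1, C2, C4, C5. In that chain C1-C2 rises to a double bond and C4-C5 rises to a double bond, while C2-C4 drops to a single bond. The double bond in the middle of the chain gives way to two at its ends, and the drawn product is the diene `[CH2:5]=[C:4](/[CH:2]=[CH:1]\C)c1cccc(OC)c1`. C5 ends as a terminal methylene carbon with its two hydrogens, and C4 is an inner carbon of the diene that holds the benzene ring. C1 is a stereocentre no longer: as drawn it is a carbon of a double bond, and its methyl group and C4 stand cis across C1-C2. One molecule on the left becomes two on the right.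

The drawn structures settle which bonds change. The height of the barrier for that change is the open question.

Energies are electronic, at B3LYP-D3(BJ)/def2-SVP; the barrier is counted from the minimum at the reactant end of the path; each number in a solvent rests on single points at the gas-phase geometries and is set against the gas phase; 0.5 kcal/mol or less counts as about the same. For this loss of sulfur dioxide from `COc1cccc([C:4]2=[CH:2][C@H:1](C)[S:7](=O)(=O)[CH2:5]2)c1`, the calculation gives a barrier of 22.7 kcal/mol in the gas phase. The two oxygens on S7 stay bonded to it in sulfur dioxide as drawn. For acetonitrile, the conductor-like model raises the barrier by 1.9 kcal/mol; SMD raises it by 1.9 kcal/mol. For toluene, the conductor-like model raises the barrier by 1.1 kcal/mol; SMD raises it by 1.0 kcal/mol. The benzene ring on C4 and its methoxy group appear unaltered on both sides of the drawn reaction. Of the two solvents in the conductor-like model, acetonitrile gives the higher barrier, by 0.8 kcal/mol. Charges are IAO charges. The labelled atoms are, as drawn, the ring carbons C1, C2, C4 and C5 and the sulfur S7; at them C1-S7 and C5-S7 break, C1-C2 and C4-C5 rise to double bonds, and C2-C4 drops to a single bond. Signs aside, the labelled atoms bear 0.62 e less charge at the transition state than at the reactant end of the path. Take 100 steps computed alike whose labelled atoms bear over 0.10 e less charge, signs aside, at the transition state: acetonitrile in the conductor-like model lowers the barrier in 31 of them, leaves it about the same in 36 and raises it in 33; this step is among the 33 with the higher barrier; in SMD acetonitrile raises this step's barrier. On the same geometries the more reliable ωB97M-V/def2-TZVP gives this step a gas-phase barrier of 37.3 kcal/mol.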